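When `CC[N-]/[N+](C)=N/C` adds to `CC#CBr`, which way round does the new ring close?

Both ways start from the same two molecules, and they differ in which nitrogen end meets which alkyne carbon. Let us label the atoms: `CC[N-:1]/[N+:9](C)=[N:5]/C` and `C[C:6]#[C:2]Br`. In the first molecule, three nitrogens form a chain. N1 stands at one end, carries the ethyl group and bears the formal negative charge. N9 stands in the middle, carries a methyl group and bears the formal positive charge. N5 stands at the other end, carries a methyl group and is drawn with a double bond to N9. In the second molecule, C2 carries the bromine and C6 carries a methyl group, with a triple bond between them.

Call one way path 2, drawn here: `CC[N-:1]/[N+:9](C)=[N:5]/C.C[C:6]#[C:2]Br>>CC[N:1]1[N:9](C)[N:5](C)[C:2](Br)=[C:6]1C`. In it, N5-C2 forms and N1-C6 forms, and the bromine ends up on the carbon joined to N5. The other way is path 1: `CC[N-:1]/[N+:9](C)=[N:5]/C.C[C:6]#[C:2]Br>>CC[N:1]1[N:9](C)[N:5](C)[C:6](C)=[C:2]1Br`. There N5-C6 forms and N1-C2 forms, and the bromine ends up on the carbon joined to N1. On both paths N5-N9 drops to a single bond, the triple bond of the alkyne is drawn double in the product, and the product ring has five atoms.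

A word on our yardstick for the new bonds: bond orders are Wiberg bond orders in the IAO basis, at B3LYP-D3(BJ)/def2-SVP. Now three questions stand open. How far have the new bonds come at each transition state? How high is each barrier? What sets the two transition states apart?

Start with path 2, where the reacting atoms form a ring of five atoms at the transition state. Of its two new bonds, N5-C2 at the transition state of path 2, 2.18 Å, is shorter than N1-C6, 2.22 Å. In terms of bond order, N5-C2 and N1-C6 are about equally far along at the transition state of path 2, and on average the two forming bonds stand at 30% of their change in bond order at the transition state of path 2.

Path 1 also passes through a ring of five reacting atoms. Here N1-C2 at the transition state of path 1, 2.16 Å, is shorter than N5-C6, 2.24 Å. Turning to its bond orders, N1-C2 and N5-C6 are about equally far along at the transition state of path 1, and on average the two forming bonds stand at 30% of their change in bond order at the transition state of path 1.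

Now the energies. The level is ωB97M-V/def2-TZVP//B3LYP-D3(BJ)/def2-SVP in the gas phase and the energies are given in electronic energy, unless something else is named; a barrier is counted from the separated molecules. Each path ends in its own ring, with the bromine in its own place. For these two products, the reaction energy in electronic energy between the separate, relaxed molecules of the two sides at ωB97M-V/def2-TZVP//B3LYP-D3(BJ)/def2-SVP in the gas phase on path 2, -59.3 kcal/mol, and that on path 1, -59.5 kcal/mol, are about the same.

On to the second question, the height of each barrier. Side by side, the barrier in electronic energy above the separated molecules at ωB97M-V/def2-TZVP//B3LYP-D3(BJ)/def2-SVP in the gas phase on path 2, 17.3 kcal/mol, and that on path 1, 18.1 kcal/mol, are about the same. As a gap, the barrier in electronic energy above the separated molecules at ωB97M-V/def2-TZVP//B3LYP-D3(BJ)/def2-SVP in the gas phase of path 1 and that of path 2 lie 0.8 kcal/mol apart, which counts as about the same. Path 2 and path 1 lie too close to name a winner.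

That leaves the third question. How evenly do the two new bonds move on each path? The synchronicity at the transition state of path 2, 1.00, is larger than that at the transition state of path 1, 0.94. And where do the two saddle points stand along their paths? The transition state is early in both paths.

One more pair of barriers remains for you to weigh: the barrier in electronic energy above the separated molecules at B3LYP-D3(BJ)/def2-SVP in the gas phase on path 2, 12.7 kcal/mol, and that on path 1, 13.6 kcal/mol, are about the same.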